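I start from what is drawn. One reaction is `C[Si](C)(C)[N:3]=[N+:5]=[N-:7].COC(=O)C[C:6]#[CH:2]>>COC(=O)C[c:6]1[n:7][n:5][n:3]([Si](C)(C)C)[cH:2]1`. The other is `C[Si](C)(C)[N:3]=[N+:5]=[N-:7].Clc1ccc([C:6]#[CH:2])cc1>>C[Si](C)(C)[n:3]1[n:5][n:7][c:6](-c2ccc(Cl)cc2)[cH:2]1`. Both use the same azide, `C[Si](C)(C)[N:3]=[N+:5]=[N-:7]`, with the trimethylsilyl group on N3. N3 must bond to C2, the alkyne carbon that bears hydrogen. N7 must bond to C6. Two new bonds form, N3-C2 and N7-C6. The product ring has five atoms.

The one change sits on C6, an atom that gains a bond. The (methoxycarbonyl)methyl member has a methylene between C6 and the ester. The 4-chlorophenyl member has its ring joined straight to C6.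

The forecaster reasoned that the ester could not conjugate with the triple bond across the methylene. It expected that alkyne to behave as a sluggish alkyl-bearing partner. The forecaster argued that the aryl ring would conjugate directly with the triple bond. It thought this conjugation would stabilize the transition state by delocalizing what builds on C6. The forecaster expected the 4-chlorophenyl member to have the lower barrier, and it guessed a size for the gap.

Unless the sentence names something else, read every energy as electronic energy at ωB97M-V/def2-TZVP on geometries from B3LYP-D3(BJ)/def2-SVP in the gas phase and every barrier as measured from the complex of the two partners. The blind forecast that the 4-chlorophenyl member would have the lower barrier does not hold: the barrier in electronic energy above the complex of the two partners at ωB97M-V/def2-TZVP//B3LYP-D3(BJ)/def2-SVP in the gas phase for the 4-chlorophenyl member, 28.0 kcal/mol, is higher than that for the (methoxycarbonyl)methyl member, 25.6 kcal/mol. On the size of the gap, the blind forecast of 2.5 kcal/mol for the gap by which the 4-chlorophenyl member would lie below the other, both barriers taken in electronic energy above the complex of the two partners at ωB97M-V/def2-TZVP//B3LYP-D3(BJ)/def2-SVP in the gas phase, came out 4.9 kcal/mol too large.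

I fix the effect of the change in one line. The barrier in electronic energy above the complex of the two partners at ωB97M-V/def2-TZVP//B3LYP-D3(BJ)/def2-SVP in the gas phase of the 4-chlorophenyl member lies 2.4 kcal/mol above that of the (methoxycarbonyl)methyl member.

Now I go to the transition states. The reacting atoms form a ring of five atoms in each member. The group changed on C6, and N7-C6 is the new bond at that atom. I look there next. N7-C6 at the transition state of the (methoxycarbonyl)methyl member, 2.19 Å, is shorter than that bond at the transition state of the 4-chlorophenyl member, 2.23 Å.

Now I set both new bonds side by side within each member. N7-C6 at the transition state of the (methoxycarbonyl)methyl member, 2.19 Å, is longer than N3-C2, 2.14 Å. N3-C2 at the transition state of the 4-chlorophenyl member, 2.12 Å, is shorter than N7-C6, 2.23 Å.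

By bond order is meant the Wiberg bond order in the IAO basis, at B3LYP-D3(BJ)/def2-SVP. I read the progress of the bonds member by member. At the transition state of the (methoxycarbonyl)methyl member, N3-C2 and N7-C6 are about equally far along. N3-C2 and N7-C6 are about equally far along at the transition state of the 4-chlorophenyl member. I compare the two members directly. The two members are about the same in the N3-C2 distance, the share of its change in bond order that N3-C2 has made and the share of its change in bond order that N7-C6 has made, all at the transition state. I place the saddle point on the path. The transition state is early in both members.

Where does the step end? The reaction energy in electronic energy between the minima at the two ends of the path at ωB97M-V/def2-TZVP//B3LYP-D3(BJ)/def2-SVP in the gas phase for the (methoxycarbonyl)methyl member, -65.0 kcal/mol, is lower than that for the 4-chlorophenyl member, -62.9 kcal/mol.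

One check on the level remains. The calculation has a barrier for the (methoxycarbonyl)methyl member of 22.2 kcal/mol in electronic energy above the complex of the two partners at B3LYP-D3(BJ)/def2-SVP in the gas phase. Beside it stands a barrier for the 4-chlorophenyl member of 24.8 kcal/mol in electronic energy above the complex of the two partners at B3LYP-D3(BJ)/def2-SVP in the gas phase.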